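In `c1ccc([C:8]([CH:9]=[C:5]=[O:10])=[O:1])cc1.C[C:2]#[CH:3]>>C[c:2]1[c:5](=[O:10])[cH:9][c:8](-c2ccccc2)[o:1][cH:3]1`, a phenyl group sits on C8, C9 carries one hydrogen, C5 carries O10, and of the two triple-bond carbons C3 carries hydrogen and C2 a methyl group. The second member has `[CH:3]#[C:2]C(F)(F)F` as partner, with a trifluoromethyl group on C2 in place of the methyl group. The varied group sits directly on an atom that gains a bond. Two bonds form, O1-C3 and C5-C2, and they close a ring.

From the structures the forecaster reasoned that O1 would be the nucleophilic end of the four-atom chain and that C5 would be its electrophilic end. It reasoned that a methyl group would place nucleophilic character on C3 and positive character on C2. That polarization would run against the two bonds of this path. The forecaster expected a trifluoromethyl group to turn C3 into the carbon that a nucleophile attacks. The negative character should then sit next to that group on C2, which would suit the forming O1-C3 bond. The forecaster concluded that the trifluoromethyl member should have the lower barrier and guessed a definite gap between the two.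

The level is ωB97M-V/def2-TZVP//B3LYP-D3(BJ)/def2-SVP in the gas phase and the energies are given in electronic energy, unless something else is named; a barrier is counted from the separated molecules. The blind forecast that the trifluoromethyl member would have the lower barrier holds: the barrier in electronic energy above the separated molecules at ωB97M-V/def2-TZVP//B3LYP-D3(BJ)/def2-SVP in the gas phase for the trifluoromethyl member, 21.7 kcal/mol, is lower than that for the methyl member, 24.8 kcal/mol. On the size of the gap, the blind forecast of 2.0 kcal/mol for the gap by which the trifluoromethyl member would lie below the other, both barriers taken in electronic energy above the separated molecules at ωB97M-V/def2-TZVP//B3LYP-D3(BJ)/def2-SVP in the gas phase, came out 1.1 kcal/mol too small, which counts as a hit. Set side by side, the barrier in electronic energy above the separated molecules at ωB97M-V/def2-TZVP//B3LYP-D3(BJ)/def2-SVP in the gas phase of the methyl member lies 3.1 kcal/mol above that of the trifluoromethyl member.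

The varied group sits on C2. The distance to ask about next is C5-C2. C5-C2 at the transition state of the trifluoromethyl member, 2.23 Å, is longer than that bond at the transition state of the methyl member, 2.10 Å. The other new bond, O1-C3, joins C3 to the oxygen. O1-C3 at the transition state of the trifluoromethyl member, 2.05 Å, is shorter than that bond at the transition state of the methyl member, 2.19 Å.

How far the two bonds have come is a matter of bond order, and the bond orders are of Wiberg's kind, in the IAO basis, at B3LYP-D3(BJ)/def2-SVP. The mean share of their change in bond order that the two forming bonds have made at the transition state of the trifluoromethyl member, 23%, and that at the transition state of the methyl member, 24%, are about the same. How evenly they change is a separate question. The synchronicity at the transition state of the methyl member, 0.70, is smaller than that at the transition state of the trifluoromethyl member, 0.99, and O1-C3 and C5-C2 are about equally far along at the transition state of the trifluoromethyl member. The transition state is early in both members.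

The step ends at the ring products `Cc1coc(-c2ccccc2)cc1=O` and `O=c1cc(-c2ccccc2)occ1C(F)(F)F`, and the reaction energy in electronic energy between the separate, relaxed molecules of the two sides at ωB97M-V/def2-TZVP//B3LYP-D3(BJ)/def2-SVP in the gas phase for the trifluoromethyl member, -60.8 kcal/mol, is lower than that for the methyl member, -55.5 kcal/mol. For the barriers themselves, a further comparison stands beside these: the barrier in electronic energy above the separated molecules at B3LYP-D3(BJ)/def2-SVP in the gas phase for the methyl member, 16.5 kcal/mol, is higher than that for the trifluoromethyl member, 14.0 kcal/mol.

Does the C5-C2 distance at the transition state go along with the barrier here?

In this pair the lower barrier in electronic energy above the separated molecules at ωB97M-V/def2-TZVP//B3LYP-D3(BJ)/def2-SVP in the gas phase goes with the longer C5-C2 distance at the transition state.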